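Read off `[CH2:3]=[NH+:7][CH2-:5].CO[C:8]#[CH:4]>>CO[C:8]1=[CH:4][CH2:3][NH:7][CH2:5]1`: a methoxy group sits on C8 of the alkyne, its partner carbon C4 carries one hydrogen, and C3 and C5 each carry two hydrogens, with N7 between them carrying one hydrogen. One molecule is a three-atom chain with charges on neighbouring atoms: C3 is double-bonded to N7, N7 bears the positive charge, and C5 bears the negative charge. The other is methoxyacetylene, with C4 and C8 joined by a triple bond. Two bonds form, C3-C4 and C5-C8, as the two ends of the chain add across the alkyne. In the same step C3-N7 drops to a single bond and C4-C8 drops to a double bond, and the two formal charges are gone. What is new in the product is a neutral ring of five atoms, in which C3 and C5 are saturated carbons on either side of N7, now an amine nitrogen, and C4 and C8 are its two alkene carbons.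

A card (the numbers of one class's reactions, counted together) of this reaction's class rests on 39 reactions that we have computed ourselves; each is, as drawn, a 1,3-dipolar cycloaddition of an azomethine ylide to an alkyne; without exception they pair an azomethine ylide with a terminal alkyne; for each the path counted is the one that bonds the substituted carbon of the alkyne to an unsubstituted carbon end of the dipole; they have 7 to 11 non-hydrogen atoms in all. Measured from the separated molecules, every barrier here is an electronic energy at ωB97M-V/def2-TZVP//B3LYP-D3(BJ)/def2-SVP in the gas phase. On the card the middle eight tenths of the barriers run from -2.4 kcal/mol to 1.9 kcal/mol, around a median of -0.1 kcal/mol; where a barrier bears a minus sign the saddle point lies below the separated molecules. The card checks itself: one member is left out and estimated by the median of the rest, and so each in turn; the mean miss is 1.7 kcal/mol, and for 69% of the members the estimate comes within two kcal/mol. Made without this reaction, the estimate is -0.2 kcal/mol. The calculation on this reaction itself puts the barrier at 0.6 kcal/mol. This reaction's barrier falls inside the span of eight of ten of the card's barriers. The estimate missed by 0.8 kcal/mol, too low; that is smaller than the card's mean error of 1.7 kcal/mol. The card tells the two forming bonds by their length: in each of its reactions the shorter one and the longer one; at the saddle point, eight of ten of the card's reactions show the shorter forming bond (C5-C8 here) at 2.39 Å to 2.53 Å; estimate 2.51 Å, calculation 2.45 Å; eight of ten of the card's reactions show the longer forming bond (C3-C4 here) at 2.51 Å to 2.66 Å; estimate 2.55 Å, calculation 2.73 Å.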